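`O=[C:1]=[CH:8]F.COC(=O)OC[CH:9]=[O:2]`

Fluorine and one hydrogen sit on C8 of the ketene `O=[C:1]=[CH:8]F`, right next to the ketene carbon C1, which has one double bond to C8 and another to its own oxygen. The other molecule, `COC(=O)OC[CH:9]=[O:2]`, is an aldehyde: C9 carries the aldehyde hydrogen, a double bond to O2, and a methylene whose oxygen leads on to a methyl carbonate group. The product as drawn is `COC(=O)OC[C@H:9]1[C@H:8](F)[C:1](=O)[O:2]1`. The step drawn here, read from left to right, is a [2+2] cycloaddition of a ketene with a carbonyl compound to a beta-lactone. Two bonds are new on the product side. C8-C9 forms between the fluorine-bearing carbon of the ketene and the aldehyde carbon, and C1-O2 forms between the ketene carbon and the aldehyde oxygen. C8-C1 drops to a single bond, and C9-O2 drops to a single bond as well; both pairs of atoms stay joined. C1, C8, C9 and O2 make up a four-membered ring. In the product, C1 is a carbonyl carbon bound to O2 and C8. C8 carries fluorine, hydrogen, C1 and C9, while C9 carries hydrogen, O2, C8 and the methylene. Both C8 and C9 are stereocentres, each drawn with a fixed configuration. All energies are electronic energies in the gas phase; only the level of the energy changes: the geometries are those of B3LYP-D3(BJ)/def2-SVP; a reaction energy is the difference between the separate, relaxed molecules of the two sides. For this step the calculation gives a reaction energy of -45.6 kcal/mol at B3LYP-D3(BJ)/def2-SVP and of -39.6 kcal/mol at B3LYP-D3(BJ)/def2-TZVP; that is a shift of +6.0 kcal/mol. For this class (383 counted steps), shifts run from +5.4 kcal/mol to +7.4 kcal/mol in eight cases of ten, with a median of +6.3 kcal/mol; this step, one of those counted, lies inside that span. For a further step in this class, add 6.3 kcal/mol to its reaction energy at B3LYP-D3(BJ)/def2-SVP to estimate the one at B3LYP-D3(BJ)/def2-TZVP, give or take 1.1 kcal/mol, as far as that span reaches from the median; what the margin covers is the shift's spread among the counted steps, not the error of either level. Worked on this step, -45.6 kcal/mol plus 6.3 kcal/mol makes -39.3 kcal/mol; the calculation at B3LYP-D3(BJ)/def2-TZVP has -39.6 kcal/mol, 0.3 kcal/mol away, inside the margin.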